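`COC[C@H:4]1[CH2:5][CH:7]=[N:2]1`

We start with what is on the board. C4 carries a methoxymethyl group and one hydrogen, and it is bonded to N2 and to C5. C5 is a methylene with no substituent, and its neighbour C7 bears one hydrogen and a double bond to N2. These four atoms make a four-membered ring, and the ether oxygen stands outside it, one carbon away from C4. Here is the step as drawn: `COC[C@H:4]1[CH2:5][CH:7]=[N:2]1>>COC/[CH:4]=[N:2]\[CH:7]=[CH2:5]`. As drawn, from left to right, this step is a four-electron ring opening of a 1-azetine.

Reading across the arrow, C5-C4 breaks, C5-C7 rises to a double bond, N2-C4 rises to a double bond, and C7-N2 drops to a single bond. The methoxymethyl group stays on C4 throughout.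

We take the saddle point and the minima on both sides as optimised at B3LYP-D3(BJ)/def2-SVP in the gas phase, and every other level is a single point on those structures. How high is the barrier at that level, what is the reaction energy, and how far do these numbers differ from level to level? Barriers are counted from the reactant at its lowest located minimum; unless something else is named they are given in electronic energy, in the gas phase, at B3LYP-D3(BJ)/def2-SVP. The calculation gives a barrier in electronic energy above the reactant at its lowest located minimum at B3LYP-D3(BJ)/def2-SVP in the gas phase that comes to 34.8 kcal/mol. Across the arrow stands a reaction energy of -4.9 kcal/mol in electronic energy between the separate, relaxed molecules of the two sides at B3LYP-D3(BJ)/def2-SVP in the gas phase.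

Now we keep the dispersion term and take up the other basis set. Here the step has a barrier in electronic energy above the reactant at its lowest located minimum at B3LYP-D3(BJ)/6-31G(d)//B3LYP-D3(BJ)/def2-SVP in the gas phase that comes to 34.5 kcal/mol. For the two sides we note a reaction energy of -4.3 kcal/mol in electronic energy between the separate, relaxed molecules of the two sides at B3LYP-D3(BJ)/6-31G(d)//B3LYP-D3(BJ)/def2-SVP in the gas phase. Going from B3LYP-D3(BJ)/def2-SVP to B3LYP-D3(BJ)/6-31G(d)//B3LYP-D3(BJ)/def2-SVP, in electronic energy in the gas phase, moves the barrier, counted from the reactant at its lowest located minimum, by 0.3 kcal/mol, which counts as about the same.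

What does the dispersion term do? We take it out and return to the first basis set. On the board goes a barrier in electronic energy above the reactant at its lowest located minimum at B3LYP/def2-SVP//B3LYP-D3(BJ)/def2-SVP in the gas phase that comes to 35.7 kcal/mol, and beside it we write a reaction energy of -4.4 kcal/mol in electronic energy between the separate, relaxed molecules of the two sides at B3LYP/def2-SVP//B3LYP-D3(BJ)/def2-SVP in the gas phase. At B3LYP-D3(BJ)/def2-SVP, in electronic energy, the D3(BJ) dispersion term moves the barrier, counted from the reactant at its lowest located minimum, by 0.9 kcal/mol, which counts as about the same.

The other basis set without the dispersion term comes next. The step now has a barrier in electronic energy above the reactant at its lowest located minimum at B3LYP/6-31G(d)//B3LYP-D3(BJ)/def2-SVP in the gas phase that comes to 35.5 kcal/mol. Its two sides give a reaction energy of -3.9 kcal/mol in electronic energy between the separate, relaxed molecules of the two sides at B3LYP/6-31G(d)//B3LYP-D3(BJ)/def2-SVP in the gas phase. Going from B3LYP-D3(BJ)/def2-SVP to B3LYP/6-31G(d)//B3LYP-D3(BJ)/def2-SVP, in electronic energy in the gas phase, moves the barrier, counted from the reactant at its lowest located minimum, by 0.7 kcal/mol, which counts as about the same.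

One more name remains on the board. The step has a barrier in electronic energy above the reactant at its lowest located minimum at ωB97X-D/def2-SVP//B3LYP-D3(BJ)/def2-SVP in the gas phase that comes to 40.3 kcal/mol. Across the arrow we write a reaction energy of 0.2 kcal/mol in electronic energy between the separate, relaxed molecules of the two sides at ωB97X-D/def2-SVP//B3LYP-D3(BJ)/def2-SVP in the gas phase. Going from B3LYP-D3(BJ)/def2-SVP to ωB97X-D/def2-SVP//B3LYP-D3(BJ)/def2-SVP, in electronic energy in the gas phase, raises the barrier, counted from the reactant at its lowest located minimum, by 5.5 kcal/mol.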